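`CC(C)Cc1cc[c:5]([N:9]=[N+:4]=[N-:2])[n:7]c1`

As drawn, the azide group sits on C5 of a pyridine ring, and the ring nitrogen N7 stands directly beside it, bonded to C5. The reactant is `CC(C)Cc1cc[c:5]([N:9]=[N+:4]=[N-:2])[n:7]c1`. Its ring is six-membered, with five carbons and one nitrogen. The azide is a chain of three nitrogens: N9 is attached to C5, N4 in the middle carries a formal positive charge, and N2 at the end of the chain carries a formal negative charge. N7 bears no substituent. Its other ring neighbour is a carbon with a hydrogen on it, and the next atom round the ring is the carbon that carries the isobutyl group. That carbon stands opposite C5 in the ring, and the isobutyl group is the one substituent besides the azide.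

The reaction takes place within this one molecule. The new bond N7-N2 forms, joining the ring nitrogen to the end of the azide chain, and C5-N9 gains double-bond character. As drawn, no bond breaks. The three azide nitrogens, C5 and N7 now make up a single new ring.

The product is `CC(C)Cc1cc[c:5]2[n:9][n:4][n:2][n:7]2c1`. It is bicyclic: a five-membered tetrazole ring, with four nitrogens and one carbon, is fused to a six-membered ring. C5 and N7 are the two atoms that the rings share, and N7 now has three ring neighbours. The product is drawn without formal charges. The isobutyl group stays on the same ring carbon, in the six-membered ring and outside the new ring, two ring bonds away from N7. No bond within the group changes.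

For this reaction's class there is a card, counted over 53 reactions that we computed ourselves; as drawn, each is an azide-tetrazole ring closure, and each has a path that joins its two ends; all of them start from a 2-azidopyridine with a group at position 5. A barrier counts from the minimum at the reactant end of the path; all energies are electronic, at ωB97M-V/def2-TZVP//B3LYP-D3(BJ)/def2-SVP in the gas phase. Eight of ten barriers of the card lie between 19.9 kcal/mol and 20.5 kcal/mol; the median is 20.2 kcal/mol. As an estimate for a member left out, the median of the others has a mean absolute error of 0.2 kcal/mol; for 100% of the members it lies within two kcal/mol. Made without this reaction, the estimate is 20.2 kcal/mol. Calculated, the barrier is 20.0 kcal/mol. Against the card's middle eight tenths this barrier lies at the span's lower edge. The estimate came out 0.2 kcal/mol too high, a miss about as large as the card's mean error of 0.2 kcal/mol. At the saddle point, N7-N2: between 1.97 Å and 1.98 Å in eight of ten of the card's reactions, 1.98 Å by the card's estimate, 1.98 Å in the calculation. As judged by how far its bonds have changed, the saddle point is early.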